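The question asks, for the step `COC(=O)Oc1ccc([N:4]2[CH2:9][C:1]2(C#N)C#N)cc1>>COC(=O)Oc1ccc([N+:4](=[CH2:9])[C-:1](C#N)C#N)cc1`, which bonds change at the reacting atoms, what the product looks like as drawn, and how high the barrier is.

C1 carries two cyano groups and no hydrogen. Its four bonds go to the two cyano carbons, to N4 and to C9. C9 is a methylene carbon with two hydrogens and no further group, so its two remaining bonds go to C1 and to N4. N4 bears the aryl ring, and para to N4 that ring carries the oxygen of the methyl carbonate group. The reactant as drawn therefore contains a three-membered ring of one nitrogen and two carbons, and every atom in it is formally neutral.

Now compare the two sides. The product as drawn has lost the three-membered ring, and the aryl ring is the one ring left. The bond between the two ring carbons is the one that goes: C1-C9 breaks. N4 and C1 stay joined by a single bond, and N4-C9 rises to a double bond, which leaves C9 as a methylene end on N4. N4 now has a formal positive charge and C1 a formal negative charge, so the product is neutral overall with opposite formal charges on two neighbouring atoms. The electron bookkeeping as drawn is short: the lone pair of N4 goes into N4-C9, and the pair of C1-C9 stays on C1 as a lone pair. One bond breaks, and no new connection between atoms appears. The cyano groups remain on C1, and the aryl ring and the methyl carbonate group are drawn alike on both sides.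

What remains is the height of the barrier to this ring opening.

Energies are electronic, at B3LYP-D3(BJ)/def2-SVP; the barrier is counted from the minimum at the reactant end of the path; each number in a solvent rests on single points at the gas-phase geometries and is set against the gas phase; 0.5 kcal/mol or less counts as about the same.

The calculation finds a barrier of 24.3 kcal/mol in the gas phase.

In the conductor-like model acetonitrile lowers the barrier by 1.9 kcal/mol and toluene lowers it by 0.9 kcal/mol.

In SMD acetonitrile lowers the barrier by 1.7 kcal/mol and toluene lowers it by 1.2 kcal/mol.

The conductor-like model and SMD lie within 0.5 kcal/mol of each other in the barrier, for each solvent.

By charge is meant the IAO charge.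

The labelled atoms are C1, the carbon with the two cyano groups, N4, the nitrogen on the aryl ring, and C9, the methylene carbon; at them C1-C9 breaks and N4-C9 rises to a double bond.

The labelled atoms bear 0.14 e less charge, whatever its sign, at the transition state than at the reactant end of the path.

Of every 100 steps computed alike whose labelled atoms bear over 0.10 e less charge, signs aside, at the transition state, acetonitrile in the conductor-like model lowers the barrier in 31, leaves it about the same in 35 and raises it in 34: this step is one of the 31 with the lower barrier; in SMD acetonitrile lowers this step's barrier. On the same geometries the more reliable ωB97M-V/def2-TZVP gives this step a gas-phase barrier of 32.4 kcal/mol.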